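Start with the drawing. The step is `C[NH:9][CH:5](C)[CH:2](N)[N:4]=[CH2:8]>>C/[N:9]=[CH:5]\C.N/[CH:2]=[N:4]\[CH3:8]`. N9 carries a methyl group and H9. C5 sits next to N9 and carries a methyl group of its own. C2 sits next to C5 and carries an amino group. N4 hangs on C2, and N4 is doubly bonded to C8, a methylene end.

Now I compare the two sides. H9 has left N9 and sits on C8. C8-H9 forms. H9-N9 breaks. C2-C5 breaks too, and one molecule becomes two. C5-N9 rises to a double bond. C2-N4 rises to a double bond. C8-N4 drops to a single bond. One fragment keeps N9 and C5 with their methyl groups. The other keeps C2 with its amino group, then N4, and C8 ends as a methyl group on N4. I count the atoms involved: C2, N4, C8, H9, N9, C5. At the saddle point they form a ring of six atoms.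

I fix the geometry next. The saddle point and the minima on both sides were optimised at B3LYP-D3(BJ)/def2-SVP. The levels B3LYP/def2-SVP, M06-2X/def2-TZVP and ωB97M-V/def2-TZVP are single points on those geometries. What does each of these three do to the barrier? How high is the barrier at each? What about the reaction energy at each?

I need the convention now. Energies are given in electronic energy at B3LYP-D3(BJ)/def2-SVP in the gas phase, unless something else is named, and a barrier is counted from the minimum at the reactant end of the path.

I take the dispersion term to begin with. At B3LYP-D3(BJ)/def2-SVP, in electronic energy, the D3(BJ) dispersion term moves the barrier, counted from the minimum at the reactant end of the path, by 1.0 kcal/mol, which counts as about the same. I move on to the next name on my list. Set against B3LYP-D3(BJ)/def2-SVP, M06-2X/def2-TZVP//B3LYP-D3(BJ)/def2-SVP raises the barrier, counted from the minimum at the reactant end of the path, by 7.7 kcal/mol, both in electronic energy in the gas phase. One name remains. Set against B3LYP-D3(BJ)/def2-SVP, ωB97M-V/def2-TZVP//B3LYP-D3(BJ)/def2-SVP raises the barrier, counted from the minimum at the reactant end of the path, by 10.2 kcal/mol, both in electronic energy in the gas phase.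

That settles the shifts, and I turn to the barriers themselves, in the same order. With the saddle point and the minima on both sides kept as optimised at B3LYP-D3(BJ)/def2-SVP, the barrier in electronic energy above the minimum at the reactant end of the path in the gas phase comes to 35.2 kcal/mol at B3LYP-D3(BJ)/def2-SVP, 36.2 kcal/mol at B3LYP/def2-SVP, 43.0 kcal/mol at M06-2X/def2-TZVP and 45.4 kcal/mol at ωB97M-V/def2-TZVP.

Now the product end of the path, and I keep my order of levels.

The calculation arrives at a reaction energy in electronic energy between the minima at the two ends of the path at B3LYP-D3(BJ)/def2-SVP in the gas phase that comes to 2.5 kcal/mol. Next comes a reaction energy in electronic energy between the minima at the two ends of the path at B3LYP/def2-SVP//B3LYP-D3(BJ)/def2-SVP in the gas phase that comes to 0.4 kcal/mol. Then I have a reaction energy in electronic energy between the minima at the two ends of the path at M06-2X/def2-TZVP//B3LYP-D3(BJ)/def2-SVP in the gas phase that comes to 3.6 kcal/mol. My list closes with a reaction energy in electronic energy between the minima at the two ends of the path at ωB97M-V/def2-TZVP//B3LYP-D3(BJ)/def2-SVP in the gas phase that comes to 3.8 kcal/mol.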